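`C[C:1]([CH3:2])=[C:4](C)/[CH:6]=[N:8]/c1ccc(F)cc1`

Start with what the drawing can vouch for. C1 carries two methyl groups, and C2 is one of them. C4 is doubly bonded to C1, carries a methyl group of its own and is joined to C6. C6 bears one hydrogen and is doubly bonded to N8, and N8 carries a fluorinated aryl ring. The reaction as drawn is `C[C:1]([CH3:2])=[C:4](C)/[CH:6]=[N:8]/c1ccc(F)cc1>>C[C:1](=[CH2:2])/[C:4](C)=[CH:6]\[NH:8]c1ccc(F)cc1`. The step drawn here, read from left to right, is a [1,5] sigmatropic shift of hydrogen from a methyl group, cis to the imine carbon and facing the lone pair of nitrogen, to the nitrogen of a 1-azadiene, giving a dienamine.

What has to change? The H2-C2 bond breaks and the H2-N8 bond forms. C2-C1 rises to a double bond, C1-C4 drops to a single bond, C4-C6 rises to a double bond and C6-N8 drops to a single bond.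

What could be claimed before any number? The forecaster pictured a cyclic transition state that shares H2 between C2 and N8. The forecaster reasoned that the nitrogen lone pair and the polarity of the transition state should trim the barrier. It expected the methyl groups on C1 and C4 to hinder the cyclic arrangement but also to stabilize the developing diene. The forecaster reasoned that giving up the carbon-nitrogen double bond and a carbon-hydrogen bond for a carbon-carbon double bond and a nitrogen-hydrogen bond should cost energy. It expected the new conjugated diene with its amino end to recover only part of that cost, so the product should lie above the reactant.

How high is the climb, and counted from where? Energies are given in electronic energy at ωB97M-V/def2-TZVP//B3LYP-D3(BJ)/def2-SVP in the gas phase and a barrier is counted from the reactant at its lowest located minimum, unless something else is named. The calculation finds a barrier of 31.0 kcal/mol in electronic energy above the reactant at its lowest located minimum at ωB97M-V/def2-TZVP//B3LYP-D3(BJ)/def2-SVP in the gas phase. The blind forecast of 32.0 kcal/mol for the barrier in electronic energy above the reactant at its lowest located minimum at ωB97M-V/def2-TZVP//B3LYP-D3(BJ)/def2-SVP in the gas phase turned out 1.0 kcal/mol too high, which counts as a hit.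

Which number is meant, though, once the nuclei vibrate? With zero-point energy included, the step shows a barrier of 28.2 kcal/mol in electronic energy with zero-point energy above the reactant at its lowest located minimum at ωB97M-V/def2-TZVP//B3LYP-D3(BJ)/def2-SVP in the gas phase. Enthalpy brings a barrier of 27.5 kcal/mol in enthalpy above the reactant at its lowest located minimum at ωB97M-V/def2-TZVP//B3LYP-D3(BJ)/def2-SVP in the gas phase.

The free energy of activation is the difference in free energy between the transition state and the reactant, the quantity that enters the rate of a step. Harmonic modes yield a barrier of 29.6 kcal/mol in free energy (harmonic, 1 atm) above the reactant at its lowest located minimum at ωB97M-V/def2-TZVP//B3LYP-D3(BJ)/def2-SVP in the gas phase. The other standard state yields a barrier of 29.6 kcal/mol in free energy (harmonic, 1 M) above the reactant at its lowest located minimum at ωB97M-V/def2-TZVP//B3LYP-D3(BJ)/def2-SVP in the gas phase. Low modes handled after Grimme give a barrier of 29.1 kcal/mol in free energy (low modes after Grimme, 1 atm) above the reactant at its lowest located minimum at ωB97M-V/def2-TZVP//B3LYP-D3(BJ)/def2-SVP in the gas phase. The same treatment at the other standard state gives a barrier of 29.1 kcal/mol in free energy (low modes after Grimme, 1 M) above the reactant at its lowest located minimum at ωB97M-V/def2-TZVP//B3LYP-D3(BJ)/def2-SVP in the gas phase.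

Where does the step lead? The path shows a reaction energy of 0.8 kcal/mol in electronic energy between the minima at the two ends of the path at B3LYP-D3(BJ)/def2-SVP in the gas phase. The same path carries a reaction energy of 1.5 kcal/mol in electronic energy between the minima at the two ends of the path at ωB97M-V/def2-TZVP//B3LYP-D3(BJ)/def2-SVP in the gas phase. The step ends with a reaction energy of 4.1 kcal/mol in electronic energy between the reactant and the product, each at its lowest located minimum at ωB97M-V/def2-TZVP//B3LYP-D3(BJ)/def2-SVP in the gas phase. The blind forecast of 3.0 kcal/mol for the reaction energy in electronic energy between the reactant and the product, each at its lowest located minimum at ωB97M-V/def2-TZVP//B3LYP-D3(BJ)/def2-SVP in the gas phase turned out 1.1 kcal/mol too low, which counts as a hit.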